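For the two reactions `C[C:7](=[O:1])[C@@H:2](c1ccncc1)[SiH3:3]>>C/[C:7]([O:1][SiH3:3])=[CH:2]\c1ccncc1` and `CC(=O)[C@@H:2]([C:7](C)=[O:1])[SiH3:3]>>CC(=O)/[CH:2]=[C:7](\C)[O:1][SiH3:3]`, what does exchanging the 4-pyridyl group on C2 for an acetyl group do to the barrier and to the transition state?

Both reactions share the same reacting frame: Si3 sits on C2, C2 is bonded to C7, and C7 carries a methyl group and O1. In the same step, Si3-O1 forms and Si3-C2 breaks, while C2-C7 rises to a double bond and C7-O1 drops to a single bond. The one difference is the group attached to C2, an atom that loses its bond to Si3. The change therefore sits directly on a reacting atom.

Three questions are open. How high is the barrier in each member? How does the transition state of one member compare with that of the other? Where does each step end?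

Unless something else is named, an energy here is an electronic energy at ωB97M-V/def2-TZVP on geometries from B3LYP-D3(BJ)/def2-SVP in the gas phase, and a barrier is counted from the reactant at its lowest located minimum. Going from the 4-pyridyl member to the acetyl member lowers the barrier in electronic energy above the reactant at its lowest located minimum at ωB97M-V/def2-TZVP//B3LYP-D3(BJ)/def2-SVP in the gas phase by 3.2 kcal/mol, from 23.7 kcal/mol to 20.5 kcal/mol.

Now the transition states. By bond order is meant the Wiberg bond order in the IAO basis, by charge the IAO charge, at B3LYP-D3(BJ)/def2-SVP. In the acetyl member the transition state is s-cis, with the oxygen of the non-reacting carbonyl group on C2 on the same side of its bond to C2 as the forming double bond C2-C7. The varied group stands on C2, and Si3-C2 is the bond to look at. Si3-C2 and Si3-O1 are about equally far along at the transition state of the 4-pyridyl member. Across the pair, the transition state is central in both members, and the two members are about the same in the mean share of their change in bond order that the two forming and breaking bonds have made, the charge on Si3 and the synchronicity, all at the transition state.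

What charge does C2 carry at this point? The charge on C2 at the transition state of the 4-pyridyl member, -0.37 e, is more positive than that at the transition state of the acetyl member, -0.43 e. On O1, the other atom that Si3 bridges to, the 4-pyridyl member shows -0.48 e on O1 at the transition state of the 4-pyridyl member, and the acetyl member shows -0.46 e on O1 at the transition state of the acetyl member.

Where does each step end? The reaction energy in electronic energy between the separate, relaxed molecules of the two sides at ωB97M-V/def2-TZVP//B3LYP-D3(BJ)/def2-SVP in the gas phase for the acetyl member, -12.6 kcal/mol, is lower than that for the 4-pyridyl member, -9.7 kcal/mol.

Finally, back to the barriers: the barrier in electronic energy above the reactant at its lowest located minimum at B3LYP-D3(BJ)/def2-SVP in the gas phase for the acetyl member, 23.0 kcal/mol, is lower than that for the 4-pyridyl member, 26.4 kcal/mol.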